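`CCC(=O)[C:5]1=[CH:1][O:7][C:4]1(C)C>>CCC(=O)[C:5]([CH:1]=[O:7])=[C:4](C)C` and `C[C:4]1(C)[O:7][CH:1]=[C:5]1c1cccc(C#N)c1>>C[C:4](C)=[C:5](c1cccc(C#N)c1)[CH:1]=[O:7]`.

Each of the two reactions drawn here, read from left to right, is a four-electron ring opening of a 2H-oxete.

The single change between the two structures is the group on C5: a propanoyl group in the propanoyl member, a 3-cyanophenyl group in the 3-cyanophenyl member. Everything else in the reactants is shared. Each is a four-membered ring of three carbons and one oxygen, with one double bond in the ring. Going round it by label: C1 carries one hydrogen and is double-bonded to C5, C5 is singly bonded to C4, C4 carries two methyl groups and is bonded to O7, and O7 is bonded to C1. The bond changes are identical in both members. O7-C4 breaks, and no bond forms between atoms that were apart. In the same step O7-C1 rises to a double bond, C5-C4 rises to a double bond, and C1-C5 drops to a single bond. The changed group sits on C5, a ring atom bonded directly to C4, the carbon whose bond to O7 breaks. The propanoyl group is attached through its carbonyl carbon; the 3-cyanophenyl group is attached through a benzene ring carbon, with the cyano group meta to that carbon. Both products are open chains: an aldehyde group on C5 holds C1 and O7, and C5 is double-bonded to C4, which still carries its two methyl groups.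

Both kinds of energy rest on the geometries computed at B3LYP-D3(BJ)/def2-SVP, and the harmonic frequencies are computed there too; all barriers here come from one level, B3LYP-D3(BJ)/def2-SVP, in the gas phase; which barrier is the lower is said only for gaps over 1.0 kcal/mol; either member's barrier starts from the reactant at its lowest located minimum; to get the zero-point-corrected energy, the harmonic vibrations' zero-point energy is added to the electronic energy.

The propanoyl member's barrier stands at 19.7 kcal/mol and the 3-cyanophenyl member's at 24.0 kcal/mol in electronic energy: the two lie 4.3 kcal/mol apart, and the propanoyl member has the lower barrier.

In the zero-point-corrected energy, the propanoyl member has a barrier of 17.9 kcal/mol and the 3-cyanophenyl member one of 22.2 kcal/mol: the propanoyl member has the lower one, by 4.3 kcal/mol.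

Between electronic energy and the zero-point-corrected energy the two barriers move by -1.8 kcal/mol (the propanoyl member) and -1.8 kcal/mol (the 3-cyanophenyl member); the gap, the 3-cyanophenyl member's barrier less the propanoyl member's, stays at +4.3 kcal/mol: no move, to the tenth.

Taking the counted pairs of the class together, 368 pairs of 264 reactions, barriers move by 1.8 kcal/mol in the median, gaps by 0.1 kcal/mol, each taken without its sign; in eight of ten pairs the gap moves by 0.3 kcal/mol at most; of the 296 pairs whose gap is called in electronic energy, the order is kept in the zero-point-corrected energy by 291, turned round by none and too close to call for 5; the count holds this pair too.

Where a further pair of the class comes in, the gap in the zero-point-corrected energy is estimated as the gap in electronic energy, plus or minus 0.3 kcal/mol in eight cases of ten; a barrier by itself moves by 1.8 kcal/mol in the median, at least twice as far as a gap (0.1 kcal/mol); none of these numbers says how accurate the harmonic treatment is.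

For this pair the gap's move is 0.0 kcal/mol: within the 0.3 kcal/mol of eight in ten; and the order stands: the lower barrier is the propanoyl member's in electronic energy and in the zero-point-corrected energy.

How often such an estimate holds was counted on some computed cases of the class; for further cases it may hold less often.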